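Six atoms make up the ring in which the bonds change, and the reaction drawn is `C[C:1]([CH:6]=[CH2:3])=[CH2:8].O=C1OCC[C:5]1=[CH2:2]>>C[C:1]1=[CH:6][CH2:3][C@@:5]2(CCOC2=O)[CH2:2][CH2:8]1`. The diene is isoprene, an open chain of four carbons in the order C8, C1, C6, C3, with methylene ends at C8 and C3 and a methyl group on the inner carbon C1. The dienophile is a five-membered lactone. Its ring carbon C5 stands next to the carbonyl carbon and to a ring methylene, and outside the ring it carries the methylene carbon C2 by a double bond. The path at issue is endo: the carbonyl group in the dienophile's ring, next to C5, points towards the diene's two inner carbons, C6 and C1. Between one diene end and the ring carbon, C3-C5 forms; between the other diene end and the methylene carbon, C8-C2 forms. C1-C8 drops to a single bond, C3-C6 drops to a single bond and C5-C2 drops to a single bond, while C6-C1 rises to a double bond. The product has a new six-membered ring whose one double bond joins C6 to the methyl-bearing C1, and C5 now belongs to this ring and to the lactone ring.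

As drawn, this reaction is a Diels-Alder reaction; a card (a summary in numbers, counted over reactions of one class) of that class is counted over 42 such reactions that we have computed ourselves; without exception they pair a 2-substituted open-chain diene with a 1,1-disubstituted alkene; of each the card counts the path that puts the dienophile's carbonyl, cyano or nitro group endo (under the diene, towards its two inner carbons) and places the carbon that bears it 1,4 to the diene's substituted carbon on the new ring. Electronic energies throughout, at ωB97M-V/def2-TZVP//B3LYP-D3(BJ)/def2-SVP in the gas phase; barriers are measured from the separated molecules. The card's barriers: median 16.1 kcal/mol; eight in ten from 12.9 kcal/mol to 18.7 kcal/mol. Estimating each member by the median of all the others gives a mean absolute error of 1.8 kcal/mol, and 60% of the members come out within two kcal/mol. Without this reaction in the count the card's median, its estimate, is 16.1 kcal/mol. 17.9 kcal/mol is the barrier from this reaction's own calculation. The range of eight in ten of the card's barriers has this one inside it. The estimate stands 1.8 kcal/mol too low, which is about as large as the 1.8 kcal/mol that the card errs by on the mean. At the saddle point, for C3-C5 the card's middle eight tenths run from 2.52 Å to 2.87 Å, the card's estimate is 2.70 Å, the calculated length 2.53 Å; for C8-C2 the card's middle eight tenths run from 1.97 Å to 2.08 Å, the card's estimate is 2.02 Å, the calculated length 2.07 Å. Of the two forming bonds, estimate and calculation have the same one as the longer: C3-C5.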